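`N#C[C:1]1=[CH:4]C[CH:5]=[CH:8]1.C[CH:9]=[O:7]`

One group separates the two reactions: the substituent on C9 of the aldehyde, methyl in `CC=O` and trifluoromethyl in `O=CC(F)(F)F`. Both aldehydes meet the cyano-substituted five-membered ring `N#CC1=CCC=C1`, and the full change for the trifluoromethyl member reads `N#C[C:1]1=[CH:4]C[CH:5]=[CH:8]1.FC(F)(F)[CH:9]=[O:7]>>N#C[C:1]1=[CH:8][C@H:5]2C[C@@H:4]1[O:7][C@H:9]2C(F)(F)F`. The two new bonds are C5-C9 and C4-O7. The reacting atoms form a ring of six atoms at an endo transition state in both members. C9-O7, C1-C4 and C5-C8 drop to single bonds, and C8-C1 rises to a double bond. The varied group therefore sits directly on an atom that gains a bond, and O7, the partner of C4, stands next to that atom.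

This placement opens several questions. What does exchanging the group on C9 do to the barrier? Does the bond forming at the substituted carbon have a different length at the transition state? What happens at C4-O7, one atom further off? How evenly do the two new bonds form, and where does the reaction end?

The energies come first: the level is ωB97M-V/def2-TZVP//B3LYP-D3(BJ)/def2-SVP in the gas phase and the energies are given in electronic energy, unless something else is named; a barrier is counted from the separated molecules. In the calculation, from the methyl member to the trifluoromethyl member the barrier in electronic energy above the separated molecules at ωB97M-V/def2-TZVP//B3LYP-D3(BJ)/def2-SVP in the gas phase goes down by 8.6 kcal/mol, from 21.7 kcal/mol to 13.1 kcal/mol.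

Now for the two transition states. The substituent stands on C9, and the bond to examine at this point is C5-C9. In the optimised structures, C5-C9 at the transition state of the trifluoromethyl member, 2.00 Å, is shorter than that bond at the transition state of the methyl member, 2.07 Å. The other new bond closes at the far end of the carbonyl group, between C4 and O7. For this bond, C4-O7 at the transition state of the trifluoromethyl member, 2.07 Å, is longer than that bond at the transition state of the methyl member, 1.93 Å.

Lengths are one measure of progress, and bond orders are another. For the latter, bond orders are Wiberg bond orders in the IAO basis, at B3LYP-D3(BJ)/def2-SVP. Taking the forming bonds as a pair, the mean share of their change in bond order that the two forming bonds have made at the transition state of the methyl member, 47%, and that at the transition state of the trifluoromethyl member, 42%, are about the same. How evenly are they shared out within each member? At the transition state of the methyl member, C5-C9 and C4-O7 are about equally far along, and the synchronicity at the transition state of the trifluoromethyl member, 0.84, is smaller than that at the transition state of the methyl member, 0.97. As for the place of the saddle point on the path, the transition state is central in both members.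

The question of where the reaction ends remains. The computed products give the answer: the reaction energy in electronic energy between the separate, relaxed molecules of the two sides at ωB97M-V/def2-TZVP//B3LYP-D3(BJ)/def2-SVP in the gas phase for the methyl member, -11.3 kcal/mol, is higher than that for the trifluoromethyl member, -19.0 kcal/mol. A second pair of barriers stands beside the pair already given: the barrier in electronic energy above the separated molecules at B3LYP-D3(BJ)/def2-SVP in the gas phase for the trifluoromethyl member, 8.9 kcal/mol, is lower than that for the methyl member, 18.1 kcal/mol.

Does the C5-C9 distance at the transition state go with the barrier in this pair?

In this pair the lower barrier in electronic energy above the separated molecules at ωB97M-V/def2-TZVP//B3LYP-D3(BJ)/def2-SVP in the gas phase goes with the shorter C5-C9 distance at the transition state.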